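At the reactant end of the path stand two separate molecules, `[CH:7]#[N+:6][S-:1]` and `C[CH:4]=[CH2:3]`. Take the sulfur-bearing one: C7 carries one hydrogen and is triple-bonded to N6, and N6 is joined to S1, with a formal plus on N6 and a formal minus on S1. In the other molecule, C4 bears the methyl group and is double-bonded to C3, the methylene end.

For my own reference, the whole step is `[CH:7]#[N+:6][S-:1].C[CH:4]=[CH2:3]>>C[C@H:4]1[CH:7]=[N:6][S:1][CH2:3]1`, and the product is `C[C@H:4]1[CH:7]=[N:6][S:1][CH2:3]1`. Walking round its ring: C4, C7, N6, S1, C3 and back to C4, so five ring atoms. The methyl group stays on C4, which is a stereocentre in the drawn product, and the drawn product carries no formal charges.

Two bonds form, C7-C4 and S1-C3, and no bond breaks. C7 has to meet C4, and S1 has to meet C3, so the methylene end finishes up on sulfur. C7-N6 is drawn triple in the reactant and double in the product. C4-C3 drops to a single bond. All three heavy atoms of the sulfur-bearing molecule end up in the ring, along with both carbons of the double bond.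

Open questions for this step: where on the path does the transition state lie, how high is it, where does each new bond reach the midpoint of its change, and how many stages does the path have?

A convention to keep in mind: the level is B3LYP-D3(BJ)/def2-SVP in the gas phase and the energies are given in electronic energy, unless something else is named; a barrier is counted from the complex of the two partners. Likewise, bond orders are Wiberg bond orders in the IAO basis and charges are IAO charges.

What to look at along the way is the gap between C7 and C4 and the gap between S1 and C3. 31% into the stretch of the path in which the bonds change, the electronic energy at B3LYP-D3(BJ)/def2-SVP in the gas phase stands at 10.2 kcal/mol above the complex of the two partners; C7-C4 is 2.25 Å long (bond order 0.27), S1-C3 is 2.82 Å long (0.24).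

So where is the transition state on that stretch? The transition state lies at 31% of the stretch of the path in which the bonds change, and judged by how far the bond changes have come, the transition state is early.

Now the height of the pass. The climb comes out as a barrier of 10.2 kcal/mol in electronic energy above the complex of the two partners at B3LYP-D3(BJ)/def2-SVP in the gas phase. Right beside it goes a barrier of 13.5 kcal/mol in electronic energy above the complex of the two partners at ωB97M-V/def2-TZVP//B3LYP-D3(BJ)/def2-SVP in the gas phase.

Back to the two new bonds: where on the stretch does each reach its midpoint? C7-C4 is half changed at 45% of the stretch of the path in which the bonds change, and S1-C3 is half changed at 50% of that stretch.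

Next, the same two gaps close to the product end of the stretch, where the five-membered ring of the product comes into view. 98% into the stretch of the path in which the bonds change, the electronic energy at B3LYP-D3(BJ)/def2-SVP in the gas phase stands at 29.9 kcal/mol below the complex of the two partners; C7-C4 is 1.53 Å long (bond order 0.97), S1-C3 is 2.17 Å long (0.88).

That leaves the question of stages between the two ends. The path has a single stage.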